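Which bonds are made and broken in the step `COc1ccc([C:2]2=[CH:1][C:6](=O)[C:4]2(C)C)cc1>>COc1ccc([C:2]([CH:1]=[C:6]=O)=[C:4](C)C)cc1`, and what stands on each side of it? As drawn, from left to right, this step is an electrocyclic ring opening of a cyclobutenone to a vinylketene.

C6-C4 breaks, and it is the one bond lost outright. No pair of atoms that lies apart in the reactant is joined in the product, so everything else that happens is a change of bond order along the same carbon skeleton. C6-C1 rises to a double bond, C2-C4 rises to a double bond, and C1-C2 drops to a single bond.

The reactant is a four-membered carbon ring that holds a ketone and one ring double bond. Among the reacting atoms, C6 is the carbonyl carbon, C1 carries one hydrogen, C2 carries a para-methoxyphenyl group, and C4 is a quaternary carbon with two methyl groups. Breaking C6-C4 separates the carbonyl carbon from the quaternary carbon and opens the ring between them.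

The product is an open chain, an isomer of the reactant, in which two unsaturated units are joined through C1-C2. One is the ketene unit, where C1, C6 and the oxygen are linked by two consecutive double bonds, and the hydrogen on C1 is the one hydrogen of that unit. The other is the alkene between C2 and C4, a double bond with no hydrogen on either carbon.

In this class one molecule becomes another; each reaction energy is the difference between the reactant and the product, each at its lowest located minimum: what the product side has, less what the reactant side has; the geometries, the harmonic frequencies and the energies all come from one level, B3LYP-D3(BJ)/def2-SVP in the gas phase; free energies are for ideal gases at 298.15 K, each species at 1 atm. The correction of this step is -2.0 kcal/mol: its reaction energy is 4.3 kcal/mol in electronic energy and 2.3 kcal/mol in free energy. The number of molecules stays the same, so translation and nearly all rotation carry over: the entropy term alone comes to -1.3 kcal/mol; zero-point energy and thermal enthalpy make up the other -0.7 kcal/mol of the correction. Taking every class together, over 14,077 computed steps in which one molecule becomes another, none larger than 26 non-hydrogen atoms, the middle one of the corrections is 0.0 kcal/mol; four in five stay between -1.7 kcal/mol and +2.8 kcal/mol; where no class is known, nothing is added to the electronic reaction energy; keep a margin of 2.8 kcal/mol. In this class by itself 919 steps are counted: a median correction of -1.8 kcal/mol, with four in five from -2.7 kcal/mol to -0.9 kcal/mol; the step told here stands inside that range. The finer rule puts the reaction energy in free energy of a further step of the class at its electronic reaction energy less 1.8 kcal/mol, margin 0.9 kcal/mol, that range's farthest reach from its median; both margins are on the correction between the two kinds of energy, neither on the level's own error. This step by the coarser rule: 4.3 kcal/mol unchanged, against 2.3 kcal/mol from the calculation, a gap of 2.0 kcal/mol, inside that rule's margin of 2.8 kcal/mol. The class's rule on this step: 4.3 kcal/mol less 1.8 kcal/mol gives 2.5 kcal/mol, 0.2 kcal/mol from the computed 2.3 kcal/mol, inside the class's margin of 0.9 kcal/mol; of the two the class's rule lands nearer.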